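Notes to self on the formyl shift in `C/[CH:5]=[C:7](\O)[N:4](N)[CH:8]=O>>C[CH:5]([CH:8]=O)/[C:7](O)=[N:4]/N`. What the forecaster could see: the two drawn structures, the list of changing bonds, the level and the medium. What it could not see: any energy, any length, any bond order from the calculation.

Reading the structures forward. In `C/[CH:5]=[C:7](\O)[N:4](N)[CH:8]=O` the formyl carbon C8 hangs on N4. N4 is bonded to C7, which carries the hydroxy group, and C7 is drawn with a double bond to C5, the carbon next to the methyl group. In `C[CH:5]([CH:8]=O)/[C:7](O)=[N:4]/N` the formyl group sits on C5. So C8-C5 forms and N4-C8 breaks. C7-C5 drops to a single bond, and N4-C7 rises to a double bond. The four reacting atoms C5, C7, N4 and C8 make a ring of four at the transition state. No hydrogen moves, and the oxygen atoms keep their partners.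

Now the forecast. The forecaster reasoned that the hydroxy oxygen and the amino nitrogen push electron density toward C5. It thought that the carbonyl oxygen makes C8 electrophilic. The forecaster pictured an attack of C5 on C8 coupled to departure of the nitrogen, and it thought that the developing double bond from N4 to C7 would help that departure. Even so, it expected a costly step, since the small ring should give poor orbital overlap and the amide-type bond to be broken was thought to be strong. On geometry, the forecaster pictured the migrating carbon roughly midway between its two termini, so both partial bonds should be long and stretched to a like degree. The forecaster judged making and breaking to be about equally advanced and the reaction not strongly driven either way, so the transition state should be central.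

Now the calculation, geometry first. For the new bond the calculation gives C8-C5 measuring 1.93 Å at the transition state, on the way to C8-C5 measuring 1.52 Å at the product end of the path. On this length: the blind forecast of 2.10 Å for C8-C5 at the transition state is 0.17 Å longer than the calculated value. For the bond to nitrogen the calculation starts from N4-C8 measuring 1.37 Å at the reactant end of the path and gives N4-C8 measuring 1.58 Å at the transition state. On this length: the forecast of 1.95 Å for N4-C8 is 0.37 Å longer than the calculated value.

The saddle point has a single imaginary frequency of 358i cm-1. In that mode, of the stretching of the two forming and breaking bonds in the imaginary mode, C8-C5 makes up 80%.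

A convention for the next numbers: by bond order is meant the Wiberg bond order in the IAO basis, by charge the IAO charge, at B3LYP-D3(BJ)/def2-SVP. The calculation gives a bond order of 0.54 for C8-C5 at the transition state and a bond order of 0.73 for N4-C8. The two bonds of the chain inside the ring show a bond order of 1.45 for N4-C7 and a bond order of 1.15 for C7-C5. Counted as progress, C8-C5 has made 55% of its change in bond order, and N4-C8 has made 39% of its change in bond order. Averaged, the two forming and breaking bonds have made 47% of their change in bond order on average. On the position of the saddle point: the blind forecast that the transition state would be central holds: this is a central transition state.

Charges on the migrating carbon, for later reference: the calculation gives 0.29 e on C8 at the reactant end of the path and 0.25 e on C8 at the transition state.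

Energies come at the end of these notes. The convention: unless something else is named, an energy here is an electronic energy at ωB97M-V/def2-TZVP on geometries from B3LYP-D3(BJ)/def2-SVP in the gas phase, and a barrier is counted from the minimum at the reactant end of the path. Between the two ends the calculation finds a reaction energy in electronic energy between the minima at the two ends of the path at ωB97M-V/def2-TZVP//B3LYP-D3(BJ)/def2-SVP in the gas phase that comes to 0.0 kcal/mol. For the climb, two other functionals are worth keeping on file. One gives a barrier of 44.2 kcal/mol in electronic energy above the minimum at the reactant end of the path at B3LYP-D3(BJ)/def2-SVP in the gas phase. The other gives a barrier of 44.5 kcal/mol in electronic energy above the minimum at the reactant end of the path at M06-2X/def2-TZVP//B3LYP-D3(BJ)/def2-SVP in the gas phase. The reference calculation gives a barrier of 42.9 kcal/mol in electronic energy above the minimum at the reactant end of the path at ωB97M-V/def2-TZVP//B3LYP-D3(BJ)/def2-SVP in the gas phase. On the barrier: the blind forecast of 36.0 kcal/mol for the barrier in electronic energy above the minimum at the reactant end of the path at ωB97M-V/def2-TZVP//B3LYP-D3(BJ)/def2-SVP in the gas phase lies 6.9 kcal/mol under the calculated value.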